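The reactant `O=[CH:9][C@@H:5]1C[C@@H]1O` is a three-membered carbon ring with two substituents. C5, a ring carbon, bears the hydrogen H5 and the formyl group; the formyl carbon C9 bears H9 and is doubly bonded to oxygen. The neighbouring ring carbon carries a hydroxyl group, and the third ring member is a methylene group.

Which bonds have to change? The products are `[H][H]` and `O=[C:9]=[C:5]1C[C@@H]1O`. C5-H5 breaks, C9-H9 breaks, and H5-H9 forms. C5-C9 rises to a double bond, so that C9 stands between two double bonds in the product. The four reacting atoms C5, H5, H9 and C9 make a ring of four atoms at the saddle point. The hydroxyl group and the ring bonds are drawn alike on both sides.

What would one expect of the two breaking bonds? The forecaster reasoned that H9 should be hydride-like because its carbon bears the oxygen. It reasoned that H5 should be the protic partner of the pair. The forecaster held that the protic hydrogen's bond would be the further dissolved, while the hydride-like hydrogen would stay closer to its carbon. C5-H5 was therefore expected to be the more stretched and more advanced of the two.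

What would one expect of the height? The forecaster thought that eliminations of hydrogen through four centres should be among the costliest unimolecular steps. It reasoned that placing a trigonal carbon in the small ring would add something beyond what an open-chain aldehyde would need.

How long are the three bonds at the saddle point? For reference, the calculation gives C5-H5 at 1.09 Å in the reactant as the data set optimised it and C9-H9 at 1.12 Å. The calculated geometry then shows H5-H9 at 1.03 Å and C5-H5 at 1.58 Å and C9-H9 at 1.42 Å at the transition state. On the bond to the ring carbon: the forecast of 1.52 Å for C5-H5 came out 0.06 Å too short, which counts as a hit. On the bond to the formyl carbon: the forecast of 1.42 Å for C9-H9 came out exactly right, which counts as a hit. For the hydrogen pair, the calculation gives H5-H9 at 0.75 Å in the products as the data set optimised them together.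

How far has each bond come? A word on the measures: charges are IAO charges and bond orders are Wiberg bond orders in the IAO basis, at B3LYP-D3(BJ)/def2-SVP on the data set's geometries. By this count, C5-H5 has made 66% of its change in bond order at the transition state, and C9-H9 has made 49% of its change in bond order. For the new bond, H5-H9 has made 33% of its change in bond order. The calculation finds that at the transition state, C5-H5 is further along than H5-H9. On the two breaking bonds against each other: the blind forecast that C5-H5 would be further along than C9-H9 at the transition state has the numbers leaning in its favour: they put C5-H5 ahead, though not by enough on every measure for a firm call. The carbon-carbon link shows a bond order of 1.34 for C5-C9 at the transition state.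

Do the two hydrogens differ in charge? The calculation gives 0.18 e on H5 and 0.00 e on H9.

Which side does the saddle point look like? According to the calculation, the transition state is central, and the three forming and breaking bonds have made 49% of their change in bond order on average at the transition state.

How high is the barrier? The convention comes in here: barriers are counted from the reactant as the data set optimised it; unless something else is named they are given in electronic energy, in the gas phase, at B97-D3/def2-mSVP. The energies at B97-D3/def2-mSVP are those of the data set of Grambow, Pattanaik and Green; the set checked that the motion of the imaginary mode fits the bonds that change and reports no path followed down from the saddle point; bond orders, charges and any energy named at B3LYP-D3(BJ)/def2-SVP are ours, on the data set's geometries. The calculation gives a barrier of 88.2 kcal/mol in electronic energy at B97-D3/def2-mSVP in the gas phase (above the reactant as the data set optimised it). On the height: the blind forecast of 82.0 kcal/mol for the barrier in electronic energy at B97-D3/def2-mSVP in the gas phase (above the reactant as the data set optimised it) came out 6.2 kcal/mol too low.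

How do the two sides compare? The calculation gives a reaction energy of 36.7 kcal/mol in electronic energy at B97-D3/def2-mSVP in the gas phase (between the two sides as the data set optimised them). For the way back, it gives a reverse barrier of 51.5 kcal/mol in electronic energy at B97-D3/def2-mSVP in the gas phase (above the products as the data set optimised them together, as one complex).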